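How high is the barrier of this step, and how far does that figure differ from one level of theory to another?

Start with the ring of six reacting atoms at the saddle point, the ring in which the bonds change, and read its atoms off the reaction as drawn: `C[C:6]([CH:2]=[CH2:5])=[CH2:3].N#Cc1cccc([CH:8]=[O:9])c1>>C[C:6]1=[CH:2][CH2:5][O:9][C@@H:8](c2cccc(C#N)c2)[CH2:3]1`.

The step drawn here, read from left to right, is a hetero-Diels-Alder reaction of a diene with a heterodienophile.

Four of the ring atoms come from the diene, C3, C6, C2 and C5, and two come from the aldehyde, C8 and O9. The methyl group stays on C6, and the benzene ring with the cyano group stays on C8. Across the step, C3-C8 forms and C5-O9 forms. C8-O9 drops to a single bond, C3-C6 and C2-C5 each drop to a single bond, and C6-C2 rises to a double bond.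

The saddle point, which is endo, and the minima on both sides were optimised at B3LYP-D3(BJ)/def2-SVP, and each other level here is a single point on those geometries. That leaves two questions. What barrier does each level give for this one saddle point? And how far does each value lie from the value at the level of the geometry?

What follows is electronic energy at B3LYP-D3(BJ)/def2-SVP in the gas phase, with each barrier counted from the separated molecules, wherever nothing else is named. For the step itself the calculation finds a 16.7 kcal/mol barrier in electronic energy above the separated molecules at B3LYP-D3(BJ)/def2-SVP in the gas phase. Begin with the two levels that differ from the geometry's own in basis set alone. One of them yields a 15.9 kcal/mol barrier in electronic energy above the separated molecules at B3LYP-D3(BJ)/6-31G(d)//B3LYP-D3(BJ)/def2-SVP in the gas phase. The other yields a 20.3 kcal/mol barrier in electronic energy above the separated molecules at B3LYP-D3(BJ)/def2-TZVP//B3LYP-D3(BJ)/def2-SVP in the gas phase. Three levels with other functionals remain. The first of these has an 18.7 kcal/mol barrier in electronic energy above the separated molecules at M06-2X/6-31G(d)//B3LYP-D3(BJ)/def2-SVP in the gas phase. The second has a 14.3 kcal/mol barrier in electronic energy above the separated molecules at PBE0-D3(BJ)/def2-SVP//B3LYP-D3(BJ)/def2-SVP in the gas phase. The third has a 22.0 kcal/mol barrier in electronic energy above the separated molecules at ωB97M-V/def2-TZVP//B3LYP-D3(BJ)/def2-SVP in the gas phase.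

Now the product side of the step, taken through the levels in the same order. The reference is a -25.0 kcal/mol reaction energy in electronic energy between the separate, relaxed molecules of the two sides at B3LYP-D3(BJ)/def2-SVP in the gas phase. The first basis-set change brings a -24.8 kcal/mol reaction energy in electronic energy between the separate, relaxed molecules of the two sides at B3LYP-D3(BJ)/6-31G(d)//B3LYP-D3(BJ)/def2-SVP in the gas phase. The second brings a -18.6 kcal/mol reaction energy in electronic energy between the separate, relaxed molecules of the two sides at B3LYP-D3(BJ)/def2-TZVP//B3LYP-D3(BJ)/def2-SVP in the gas phase. Among the other functionals, the list opens with a -31.4 kcal/mol reaction energy in electronic energy between the separate, relaxed molecules of the two sides at M06-2X/6-31G(d)//B3LYP-D3(BJ)/def2-SVP in the gas phase. Next stands a -34.1 kcal/mol reaction energy in electronic energy between the separate, relaxed molecules of the two sides at PBE0-D3(BJ)/def2-SVP//B3LYP-D3(BJ)/def2-SVP in the gas phase. It closes with a -26.4 kcal/mol reaction energy in electronic energy between the separate, relaxed molecules of the two sides at ωB97M-V/def2-TZVP//B3LYP-D3(BJ)/def2-SVP in the gas phase.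

That answers the first question, and the second one takes the barriers again, each set against the level of the geometry. For the first basis-set change, from B3LYP-D3(BJ)/def2-SVP to B3LYP-D3(BJ)/6-31G(d)//B3LYP-D3(BJ)/def2-SVP the barrier, counted from the separated molecules, moves by 0.8 kcal/mol: the two values count as about the same; both barriers are in electronic energy in the gas phase. For the second, from B3LYP-D3(BJ)/def2-SVP to B3LYP-D3(BJ)/def2-TZVP//B3LYP-D3(BJ)/def2-SVP the barrier, counted from the separated molecules, rises by 3.6 kcal/mol; both barriers are in electronic energy in the gas phase. Turning to the other functionals, from B3LYP-D3(BJ)/def2-SVP to M06-2X/6-31G(d)//B3LYP-D3(BJ)/def2-SVP the barrier, counted from the separated molecules, rises by 2.0 kcal/mol; both barriers are in electronic energy in the gas phase. Next in line, from B3LYP-D3(BJ)/def2-SVP to PBE0-D3(BJ)/def2-SVP//B3LYP-D3(BJ)/def2-SVP the barrier, counted from the separated molecules, falls by 2.4 kcal/mol; both barriers are in electronic energy in the gas phase. Finally, from B3LYP-D3(BJ)/def2-SVP to ωB97M-V/def2-TZVP//B3LYP-D3(BJ)/def2-SVP the barrier, counted from the separated molecules, rises by 5.3 kcal/mol; both barriers are in electronic energy in the gas phase.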